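`Cl[C:1]#[N+:6][O-:7].O=C1C=CC(=O)N1C[CH:8]=[CH2:5]`

A chlorine atom sits on C1 of `[O-:7][N+:6]#[C:1]Cl`, where C1 is triply bonded to N6; N6 bears a formal positive charge and its neighbour O7 a formal negative charge. In `[CH2:5]=[CH:8]CN1C(=O)C=CC1=O` the alkene joins the terminal carbon C5 to C8, which carries one hydrogen and a methylene group; that methylene group links C8 to the nitrogen of a five-membered imide ring. The reaction as drawn is `Cl[C:1]#[N+:6][O-:7].O=C1C=CC(=O)N1C[CH:8]=[CH2:5]>>O=C1C=CC(=O)N1C[C@@H:8]1[C:1](Cl)=[N:6][O:7][CH2:5]1`. As drawn, from left to right, this step is a 1,3-dipolar cycloaddition of a nitrile oxide to an alkene. Two bonds form: C1-C8 joins the chlorine-bearing carbon to the substituted alkene carbon, and O7-C5 joins the oxygen to the terminal alkene carbon. C8-C5 drops to a single bond, and C1-N6 drops from a triple to a double bond. The product carries no formal charge on N6 or O7, and these two atoms now stand in a five-membered ring with C1, C8 and C5. In that ring, C8 bears four different substituents and is drawn as a stereocentre. Barriers are told in electronic energy, at B3LYP-D3(BJ)/def2-SVP; each barrier stands above the separated molecules; the geometries are those optimised in the gas phase, and a solvent model enters by single-point energies on them. For this step a barrier of 2.7 kcal/mol in the gas phase stands beside one of 5.0 kcal/mol in a conductor-like polarizable continuum model of acetonitrile: a change of +2.3 kcal/mol. Across the 1,540 steps counted in this class, the shift of the barrier has +1.6 kcal/mol as its median and +0.8 kcal/mol to +3.0 kcal/mol as the span of eight in ten; this step is one of the counted; it lies within that span. As for a further step of this class, its barrier in the gas phase plus 1.6 kcal/mol stands for the one in the conductor-like model of acetonitrile, the margin being 1.4 kcal/mol (so far does the span reach from its median); such a margin leaves the continuum model's own error aside; more than half of the median shift is margin here (1.4 kcal/mol of 1.6 kcal/mol): the direction carries to a further step, the size much less so. This step's barrier by the rule is 2.7 kcal/mol plus 1.6 kcal/mol, which is 4.3 kcal/mol, beside 5.0 kcal/mol computed in the conductor-like model of acetonitrile, so that 0.7 kcal/mol lies between the two, inside the margin; with nothing added the gap would be 2.3 kcal/mol.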